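`[CH2:2]=[N+:1]=[N-:9].COC[C:5]#[CH:8]>>COC[C:5]1=[CH:8][N:9]=[N:1][CH2:2]1`

`CC(=O)[CH:2]=[N+:1]=[N-:9].COC[C:5]#[CH:8]>>COC[C:5]1=[CH:8][N:9]=[N:1][C@H:2]1C(C)=O`

As drawn, from left to right, either reaction is a 1,3-dipolar cycloaddition of a diazo compound to an alkyne.

One swap separates the two: a hydrogen on C2 in the hydrogen member is an acetyl group in the acetyl member. The rest of the drawings is shared. The hydrogen member starts from diazomethane, the acetyl member from diazoacetone. Each diazo compound has the chain C2, N1, N9, with the formal positive charge on N1 and the formal negative charge on N9. The partner in both is the same terminal alkyne: C5 carries a methoxymethyl group, C8 carries a hydrogen.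

Bonds, the same for both members: two new bonds form, C2-C5 and N9-C8. No bond breaks outright as drawn. C2-N1 drops to a single bond, and C5-C8 goes from triple to double. N1-N9 is drawn double on both sides. The new ring has five atoms: C2, C5, C8, N9, N1.

The acetyl group sits directly on a reacting atom, C2, which takes the new bond to C5. Its carbonyl carbon stays outside the ring. In the product of the hydrogen member, C2 is a ring methylene. In the product of the acetyl member, C2 bears one hydrogen and the acetyl group and is a stereocentre, drawn as one enantiomer. The methoxymethyl group stays on C5 in both products.

The barriers are given in electronic energy, in the gas phase; a gap is called only where it is larger than 1.0 kcal/mol; the energies at both levels rest on the geometries optimised at B3LYP-D3(BJ)/def2-SVP; a barrier means, for both members, the height above the separated molecules.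

At B3LYP-D3(BJ)/def2-SVP the calculation gives 12.7 kcal/mol for the hydrogen member and 13.5 kcal/mol for the acetyl member: the two lie 0.8 kcal/mol apart, too close to call.

The hydrogen member comes to a barrier of 14.7 kcal/mol at B3LYP-D3(BJ)/def2-TZVP, the acetyl member to one of 16.8 kcal/mol: the two lie 2.1 kcal/mol apart, and the hydrogen member has the lower barrier.

Going from B3LYP-D3(BJ)/def2-SVP to B3LYP-D3(BJ)/def2-TZVP, the barrier of the hydrogen member moves by +2.0 kcal/mol, that of the acetyl member by +3.3 kcal/mol; the acetyl member's barrier less the hydrogen member's makes a gap of +0.8 kcal/mol before the change and of +2.1 kcal/mol after, a move of 1.3 kcal/mol.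

For the 560 pairs counted in this class, which 484 reactions make up, the sizes of the moves have these medians: 2.5 kcal/mol for a barrier, 0.4 kcal/mol for a gap; for eight of ten gaps the move is 1.0 kcal/mol or less; of the 403 pairs whose gap is called at B3LYP-D3(BJ)/def2-SVP, the order at B3LYP-D3(BJ)/def2-TZVP is the same in 353, the reverse in 1 and too close to call in 49; this pair is one of those counted.

With a further pair of the class in view, what the gap is at B3LYP-D3(BJ)/def2-SVP serves as the estimate at B3LYP-D3(BJ)/def2-TZVP, and eight of ten stay within 1.0 kcal/mol of that; against a gap's 0.4 kcal/mol, a barrier's own median move is 2.5 kcal/mol: twice as much or more; the 1.0 kcal/mol comes from the spread of the gaps' moves and says nothing of the error of either level.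

Worked on this pair: a move of 1.3 kcal/mol, beyond the allowance of 1.0 kcal/mol; at B3LYP-D3(BJ)/def2-SVP the two are too close to call; at B3LYP-D3(BJ)/def2-TZVP the hydrogen member has the lower barrier.

How often such an estimate holds was counted on some computed cases of the class; for further cases it may hold less often.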